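`O=[S@:3]1[O:9][CH2:7][CH:8]=[CH:4][C@H:6]1Cc1ccccc1`

Reacting atoms as drawn: C6 carries a benzyl group and one hydrogen, S3 next to it carries an exocyclic oxygen and O9, and C7 is a methylene between O9 and C8, in `O=[S@:3]1[O:9][CH2:7][CH:8]=[CH:4][C@H:6]1Cc1ccccc1>>O=[S:3]=[O:9].c1ccc(C/[CH:6]=[CH:4]\[CH:8]=[CH2:7])cc1`. As drawn, from left to right, this step is a retro-hetero-Diels-Alder loss of sulfur dioxide from a sultine to a diene. The left side is one molecule, `O=[S@:3]1[O:9][CH2:7][CH:8]=[CH:4][C@H:6]1Cc1ccccc1`, a ring of six atoms: S3, O9, C7, C8, C4 and C6, with a double bond between C8 and C4. S3 and C6 are drawn as stereocentres on this side and on this side alone. The right side has two molecules. One is sulfur dioxide, `O=[S:3]=[O:9]`, made up of S3, O9 and the exocyclic oxygen. The other is the diene `[CH2:7]=[CH:8]/[CH:4]=[CH:6]\Cc1ccccc1`, an open chain running C7, C8, C4, C6, with a terminal methylene at C7 and the benzyl group on C6. Its C6-C4 double bond is drawn with the benzyl group and C8 cis. C6-S3 breaks and C7-O9 breaks. O9-S3 rises to a double bond, C6-C4 rises to a double bond and C8-C7 rises to a double bond, while C4-C8 drops to a single bond. Each new double bond joins atoms that are bonded on the left side too. The two levels differ in how the energy is computed, not in the structures: the geometries are those of B3LYP-D3(BJ)/def2-SVP; by reaction energy is meant the difference between the separate, relaxed molecules of the two sides; all energies are electronic energies in the gas phase. This step's reaction energy is 13.2 kcal/mol at M06-2X/def2-TZVP and 10.8 kcal/mol at ωB97M-V/def2-TZVP; the shift is -2.4 kcal/mol. For this class (326 counted steps), shifts run from -2.5 kcal/mol to -1.1 kcal/mol in eight cases of ten, with a median of -2.0 kcal/mol; among those counted, this step lies inside that span. As to a further step of the class, take 2.0 kcal/mol off its reaction energy at M06-2X/def2-TZVP to estimate the one at ωB97M-V/def2-TZVP, usually to within 0.9 kcal/mol, as far as that span reaches from the median; the margin is on the shift between the two levels alone, not on how accurate either level is. On this step: 13.2 kcal/mol less 2.0 kcal/mol gives 11.2 kcal/mol; at ωB97M-V/def2-TZVP the calculation gives 10.8 kcal/mol; the two values lie 0.4 kcal/mol apart, inside the margin.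

How often such an estimate holds was counted on some computed cases of the class; for further cases it may hold less often.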